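Bonds to make and break in `COC(=O)c1ccc([C-:1]([CH:7]=[CH2:3])[N+:4]#[C:2]C)cc1>>COC(=O)c1ccc([C:1]2=[CH:7][CH2:3][C:2](C)=[N:4]2)cc1`: C2-C3 forms, and no bond breaks outright. C7-C3 drops to a single bond, C1-C7 rises to a double bond, and C2-N4 is drawn triple on the left and double on the right. On the left, C1 carries the formal negative charge and N4 the formal positive one; the right side has no formal charges. C1, C7, C3, C2 and N4 make up a five-membered ring in the product, with the methyl group on C2 and the six-membered ring bearing the ester group on C1.

The step drawn here, read from left to right, is a 1,5-electrocyclisation of a C-vinyl nitrile ylide.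

Note on geometries: the saddle point and the minima on both sides were optimised at B3LYP-D3(BJ)/def2-SVP in the gas phase, and every other level here is a single point on those structures. Two things are open. How high is the barrier at each level? How far does each level sit from the number at the geometry's own level? The level is B3LYP-D3(BJ)/def2-SVP in the gas phase and the energies are given in electronic energy, unless something else is named; a barrier is counted from the reactant at its lowest located minimum.

Start at home: the calculation lands on a barrier in electronic energy above the reactant at its lowest located minimum at B3LYP-D3(BJ)/def2-SVP in the gas phase that comes to 11.6 kcal/mol. The single points begin with a barrier in electronic energy above the reactant at its lowest located minimum at B3LYP/6-31G(d)//B3LYP-D3(BJ)/def2-SVP in the gas phase that comes to 11.1 kcal/mol. Next to it stands a barrier in electronic energy above the reactant at its lowest located minimum at B3LYP-D3(BJ)/6-31G(d)//B3LYP-D3(BJ)/def2-SVP in the gas phase that comes to 10.3 kcal/mol. Then comes a barrier in electronic energy above the reactant at its lowest located minimum at B3LYP-D3(BJ)/def2-TZVP//B3LYP-D3(BJ)/def2-SVP in the gas phase that comes to 11.0 kcal/mol. The remaining two levels give a barrier in electronic energy above the reactant at its lowest located minimum at M06-2X/def2-TZVP//B3LYP-D3(BJ)/def2-SVP in the gas phase that comes to 11.8 kcal/mol and a barrier in electronic energy above the reactant at its lowest located minimum at ωB97X-D/def2-TZVP//B3LYP-D3(BJ)/def2-SVP in the gas phase that comes to 10.9 kcal/mol.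

What about the product side? Home base here is a -42.4 kcal/mol reaction energy in electronic energy between the separate, relaxed molecules of the two sides at B3LYP-D3(BJ)/def2-SVP in the gas phase. Beside that stand a -44.8 kcal/mol reaction energy in electronic energy between the separate, relaxed molecules of the two sides at B3LYP/6-31G(d)//B3LYP-D3(BJ)/def2-SVP in the gas phase and a -45.2 kcal/mol reaction energy in electronic energy between the separate, relaxed molecules of the two sides at B3LYP-D3(BJ)/6-31G(d)//B3LYP-D3(BJ)/def2-SVP in the gas phase. Then comes a -41.2 kcal/mol reaction energy in electronic energy between the separate, relaxed molecules of the two sides at B3LYP-D3(BJ)/def2-TZVP//B3LYP-D3(BJ)/def2-SVP in the gas phase. The remaining two levels give a -47.7 kcal/mol reaction energy in electronic energy between the separate, relaxed molecules of the two sides at M06-2X/def2-TZVP//B3LYP-D3(BJ)/def2-SVP in the gas phase and a -49.6 kcal/mol reaction energy in electronic energy between the separate, relaxed molecules of the two sides at ωB97X-D/def2-TZVP//B3LYP-D3(BJ)/def2-SVP in the gas phase.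

Now the second question, with the levels in the same order as above. Taking them in turn, set against B3LYP-D3(BJ)/def2-SVP, B3LYP/6-31G(d)//B3LYP-D3(BJ)/def2-SVP moves the barrier, counted from the reactant at its lowest located minimum, by 0.5 kcal/mol, which counts as about the same, both in electronic energy in the gas phase. Next, set against B3LYP-D3(BJ)/def2-SVP, B3LYP-D3(BJ)/6-31G(d)//B3LYP-D3(BJ)/def2-SVP lowers the barrier, counted from the reactant at its lowest located minimum, by 1.3 kcal/mol, both in electronic energy in the gas phase. Then, set against B3LYP-D3(BJ)/def2-SVP, B3LYP-D3(BJ)/def2-TZVP//B3LYP-D3(BJ)/def2-SVP moves the barrier, counted from the reactant at its lowest located minimum, by 0.6 kcal/mol, which counts as about the same, both in electronic energy in the gas phase. For the fourth single point, set against B3LYP-D3(BJ)/def2-SVP, M06-2X/def2-TZVP//B3LYP-D3(BJ)/def2-SVP moves the barrier, counted from the reactant at its lowest located minimum, by 0.2 kcal/mol, which counts as about the same, both in electronic energy in the gas phase. And for the fifth, set against B3LYP-D3(BJ)/def2-SVP, ωB97X-D/def2-TZVP//B3LYP-D3(BJ)/def2-SVP moves the barrier, counted from the reactant at its lowest located minimum, by 0.7 kcal/mol, which counts as about the same, both in electronic energy in the gas phase.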